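Notes to self on the nitrone plus nitroalkene cycloaddition, read from the reactant end of the path, where every bond is still as drawn.

The two partners are `C/[N+:9]([O-:8])=[CH:6]/c1ccc(Cl)cc1` and `C/[CH:1]=[CH:3]/[N+](=O)[O-]`. In the nitrone, C6 carries the chlorophenyl ring and is double-bonded to N9. N9 carries a methyl group and the formal positive charge, and O8 on N9 carries the formal negative charge. In the alkene, C1 bears the methyl group and C3 bears the nitro group. The product is `C[N:9]1[O:8][C@H:3]([N+](=O)[O-])[C@@H:1](C)[C@H:6]1c1ccc(Cl)cc1`, a five-membered ring made of C6, N9, O8, C3 and C1.

Reading the two sides against each other gives the bond list. C6-C1 forms. O8-C3 forms. C6-N9 drops to a single bond, and C1-C3 drops to a single bond. The reacting atoms form a ring of five atoms at the transition state, and the geometry followed here is the endo one.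

Questions to carry along the path. How many stages does the path have? Where on it does the transition state lie? How high is the top? Which of the two new bonds has come further at the top?

Conventions, so I do not trip over them later: barriers are counted from the complex of the two partners; unless something else is named they are given in electronic energy, in the gas phase, at B3LYP-D3(BJ)/def2-SVP. Also, bond orders are Wiberg bond orders in the IAO basis.

On the number of stages, the calculation gives that the path has a single stage.

Now the points. The thing to look at on the reactant side is how close C6 stands to C1 and O8 to C3, and what that costs. The calculation gives that at 25% of the stretch of the path in which the bonds change the electronic energy at B3LYP-D3(BJ)/def2-SVP in the gas phase is 14.0 kcal/mol above the complex of the two partners, with C6-C1 at 2.46 Å (bond order 0.14), O8-C3 at 2.34 Å (0.12).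

Next thing to look at is the top itself. Where is it? According to the calculation, the transition state lies at 54% of the stretch of the path in which the bonds change, and judged by how far the bond changes have come, the transition state is central. The distances and bond orders of the two new bonds are worth writing down there as well: at 54% of the stretch of the path in which the bonds change the electronic energy at B3LYP-D3(BJ)/def2-SVP in the gas phase is 21.4 kcal/mol above the complex of the two partners, with C6-C1 at 2.06 Å (bond order 0.49), O8-C3 at 2.04 Å (0.37).

How high is that as a barrier? The calculation gives a barrier of 21.4 kcal/mol in electronic energy above the complex of the two partners at B3LYP-D3(BJ)/def2-SVP in the gas phase. On the same geometry, the calculation with the second functional gives a barrier of 23.8 kcal/mol in electronic energy above the complex of the two partners at ωB97M-V/def2-TZVP//B3LYP-D3(BJ)/def2-SVP in the gas phase.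

Which new bond has come further at the top? The calculation says that C6-C1 is further along than O8-C3 at the transition state. For the progress of each bond along the path, it gives that C6-C1 reaches half of its change at 53% of the stretch of the path in which the bonds change, and that O8-C3 reaches half of its change at 65% of that stretch.

Finally the product end. What to check is whether C6-C1 and O8-C3 have the lengths of ring bonds, and where the energy stands relative to the starting complex. The calculation gives that at 99% of the stretch of the path in which the bonds change the electronic energy at B3LYP-D3(BJ)/def2-SVP in the gas phase is -5.1 kcal/mol above the complex of the two partners, with C6-C1 at 1.60 Å (bond order 0.92), O8-C3 at 1.47 Å (0.93).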